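In the reactant `COC(OC)[n:5]1[n:4][c:1](-c2ccccc2)[o:6][c:8]1=O`, a phenyl group sits on C1, and a dimethoxymethyl group, a carbon bearing one hydrogen and two methoxy groups, sits on N5. C8, placed between N5 and O6, carries an exocyclic carbonyl oxygen. The reaction as drawn is `COC(OC)[n:5]1[n:4][c:1](-c2ccccc2)[o:6][c:8]1=O>>COC(OC)[N-:5][N+:4]#[C:1]c1ccccc1.O=[C:8]=[O:6]`. The step drawn here, read from left to right, is a loss of carbon dioxide from a 1,3,4-oxadiazol-2(3H)-one to a nitrile imine. The reactant is a single molecule built on a five-membered ring of the atoms N5, N4, C1, O6 and C8, which holds two adjacent nitrogens, one oxygen and two carbons. In this ring, C1 is bonded to N4 and to O6 besides its phenyl group, and N5 is bonded to N4 and to C8 besides its dimethoxymethyl group. The product side has two separate molecules. One of them, `COC(OC)[N-:5][N+:4]#[C:1]c1ccccc1`, is an open chain in which the dimethoxymethyl carbon is bonded to N5, N5 to N4, and N4 to C1, with the phenyl group at the end of the chain. It bears a formal negative charge on N5 and a formal positive charge on N4. The other, `O=[C:8]=[O:6]`, is carbon dioxide, with C8 doubly bonded to O6 and to the former carbonyl oxygen. Two bonds break, C1-O6 and N5-C8, and both belong to the ring, so the ring opens at two places and the reactant splits into two molecules. No bond forms between atoms that were unbonded in the reactant. C8-O6 rises to a double bond. C1-N4 is drawn double in the ring and triple in the open chain. All energies are electronic energies in the gas phase; both levels are run on one set of geometries, from B3LYP-D3(BJ)/def2-SVP; each reaction energy is taken between the separate, relaxed molecules of the two sides. This step's reaction energy is 45.4 kcal/mol at B3LYP-D3(BJ)/def2-SVP and 48.9 kcal/mol at ωB97M-V/def2-TZVP: the reaction energy shifts by +3.5 kcal/mol. For this class (111 counted steps), the shift has its median at +4.0 kcal/mol; +3.3 kcal/mol to +4.9 kcal/mol holds eight of ten; this step, one of those counted, lies inside that span. On a further step of the class, add 4.0 kcal/mol to the value at B3LYP-D3(BJ)/def2-SVP, and the result estimates that step's reaction energy at ωB97M-V/def2-TZVP, give or take 0.9 kcal/mol, as far as that span reaches from the median; the margin is on the shift between the two levels alone, not on how accurate either level is. For this step the rule yields 45.4 kcal/mol plus 4.0 kcal/mol, that is 49.4 kcal/mol, against 48.9 kcal/mol at ωB97M-V/def2-TZVP; the two values lie 0.5 kcal/mol apart, inside the margin.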